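`Cc1nc(C[C:5](C(F)(F)F)=[O:7])oc1C.[IrH+:4]<-1<-2<-3<-4<-5([N:6](S(=O)(C)=O)CC[NH2:3]5)<-[c-]5(C)[c]1([c]4(C)[c]3([c]52C)C)C`

A: The oxazole ring keeps its methyl groups on both sides of the step, the trifluoromethyl group stays on C5, and the carbon chain between N3 and N6 stays intact.

B: Here are the partners, a trifluoromethyl ketone with a dimethyloxazolylmethyl group on C5, and an iridium hydride complex: `Cc1nc(C[C:5](C(F)(F)F)=[O:7])oc1C.[IrH+:4]<-1<-2<-3<-4<-5([N:6](S(=O)(C)=O)CC[NH2:3]5)<-[c-]5(C)[c]1([c]4(C)[c]3([c]52C)C)C>>Cc1nc(C[C@@H:5](C(F)(F)F)[OH:7])oc1C.[Ir+:4]1<-2<-3<-4<-5(<-[c]6([c]2(C)[c-]5(C)[c]3(C)[c]46C)C)[N:6](S(=O)(=O)C)CC[NH:3]1`. What happens here is the reduction of a carbonyl group by an iridium hydride and the amine bound beside it.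

A: What gives the shapes at the three points?

B: A neural network potential named OrbMol v2 gave the energies and coordinates.

A: What sits on the metal?

B: The ligands of Ir4 at the start include pentamethylcyclopentadienyl and a mesylated ethylenediamine. H4 is bonded to Ir4, H3 to N3, and O7 is doubly bonded to C5.

A: What charge does the complex carry?

B: The charges drawn on the metal and on its ring cancel, and the complex is neutral.

A: Which bonds change?

B: As drawn, C5-H4 and O7-H3 form while Ir4-H4 and N3-H3 break. The final form is drawn with a defined stereocentre at C5, which carries O7, the former H4, the trifluoromethyl group and the chain to the oxazole.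

A: Do the partners stay together?

B: The two drawn molecules form one complex at the start and at the end.

A: How far has H4 travelled at the transition state?

B: Ir4-H4 passes from 1.60 Å in the starting form to 1.74 Å at the top of the barrier. C5-H4 is 1.41 Å at the top of the barrier and 1.10 Å in the final form.

A: And H3?

B: N3-H3 is 1.02 Å in the starting form and 1.03 Å at the top of the barrier. In the final form O7-H3 comes to 0.99 Å. The saddle-point length of O7-H3 is left out, as the method fixes it less well. At this saddle point the hydride is in motion, and the proton remains on nitrogen.

A: What happens to the carbonyl group?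

B: O7-C5 is 1.20 Å in the starting form, 1.25 Å at the top of the barrier and 1.39 Å in the final form.

A: And the two nitrogens on the metal?

B: Ir4-N3 reads 2.14 Å at the top of the barrier, against 2.16 Å in the starting form and 2.00 Å in the final form. Ir4-N6 passes from 2.15 Å in the starting form to 2.14 Å at the top of the barrier and to 2.00 Å in the final form.

A: What angles do the two travelling hydrogens make at the transition state?

B: At the top of the barrier the angle Ir4-H4-C5 comes to 152°, and the angle N3-H3-O7 measures 143° at the top of the barrier.

A: And the energies?

B: OrbMol v2 imitates ωB97M-V/def2-TZVPD; a small network trained at this level on like steps corrected its electronic energies.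

A: How tall is the barrier, and where does the step end?

B: The scale is gas-phase electronic energy, from the starting minimum. The step has a barrier of 8.0 kcal/mol. Only one starting conformer and arrangement of the partners was followed. The step ends 11.2 kcal/mol below its start, and the profile gives 19.2 kcal/mol for the reverse step.

A: What do these energies leave out?

B: Electronic energies hold no zero-point energy, while a hydrogen moves in this step. Just this one step of the cycle was calculated.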